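In `Clc1cccc([C:6]#[N+:8][O-:5])c1.C[C:9](F)=[CH2:1]>>C[C@@:9]1(F)[C:6](c2cccc(Cl)c2)=[N:8][O:5][CH2:1]1` two bonds have to be made, C6-C9 and O5-C1, and no bond has to break outright. The partner `[O-:5][N+:8]#[C:6]c1cccc(Cl)c1` contributes a chain of three atoms. C6 carries the meta-chlorophenyl ring and is tied to N8 by a triple bond, N8 bears the formal positive charge, and O5 bears the formal negative charge. The partner `[CH2:1]=[C:9](C)F` contributes the two carbons of its double bond, C9 and C1. C9 carries the fluorine and the methyl group, while C1 is the methylene end. The labels fix the pairing of the ends: C6 is joined to the substituted carbon C9, and O5 is joined to the methylene carbon C1.

With both new bonds in place, the two molecules have become one, and the product holds a ring of five atoms, running C6, N8, O5, C1, C9 and back to C6. The drawing also gives the remaining bookkeeping. C6-N8 drops to a double bond, and C9-C1 drops to a single bond. O5-N8 is drawn single on both sides, and the formal charges on N8 and O5 are gone in the product. In the product C9 carries four different groups, namely fluorine, methyl, C6 and C1, so it is a stereocentre, drawn in one configuration. C1 is now a ring methylene between O5 and C9. The chlorophenyl ring stays on C6, and its chlorine takes no part in the change.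

At the saddle point the reacting atoms form a ring of five atoms. What remains to be settled is the height of this one saddle point.

Each number in a solvent rests on single points at the gas-phase geometries, in electronic energy at B3LYP-D3(BJ)/def2-SVP, and is set against the gas phase; the barrier is counted from the complex of the two partners; up to 0.5 kcal/mol counts as about the same. The calculation finds a barrier of 21.3 kcal/mol in the gas phase for this step. C6 joins C9 and O5 joins C1 in the same step. In acetonitrile the conductor-like model raises the barrier by 0.2 kcal/mol and SMD raises it by 0.3 kcal/mol: both count as about the same as in the gas phase. In toluene the conductor-like model raises the barrier by 0.1 kcal/mol and SMD raises it by 0.5 kcal/mol: both count as about the same as in the gas phase. In the conductor-like model the barrier comes out about the same in acetonitrile and in toluene: 0.1 kcal/mol apart. By charge is meant the IAO charge. The labelled atoms are C6, N8 and O5 of the chain and C9 and C1 of the alkene; at them C6-C9 and O5-C1 form, C6-N8 drops to a double bond, C9-C1 drops to a single bond, and O5-N8 is drawn single on both sides. At the transition state the labelled atoms bear 0.29 e less charge, signs aside, than at the reactant end of the path. Take 100 steps computed alike whose labelled atoms bear over 0.10 e less charge, signs aside, at the transition state: acetonitrile in the conductor-like model lowers the barrier in 31 of them, leaves it about the same in 37 and raises it in 32; this step is among the 37 with about the same barrier; in SMD acetonitrile leaves this step's barrier about the same.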